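Student: How high is the barrier of this rearrangement, and how much does the answer move when the level of theory changes?

Tutor: Begin with the ring of atoms in which the bonds change. In `Cl/[CH:8]=[CH:3]/[CH2:1][O:6][CH:7]=[CH2:4]` six atoms stand in a chain: C4, C7, O6, C1, C3 and C8. C4 is the methylene end of the vinyl ether, C8 is the alkene carbon that bears the chlorine. When these two ends meet, the chain becomes a ring of six atoms at the saddle point, and its shape there is a chair. Around that ring C4-C8 forms and O6-C1 breaks. C7-O6 rises to a double bond and C1-C3 rises to a double bond. C4-C7 drops to a single bond and C3-C8 drops to a single bond. What comes out is `Cl[C@@H:8]([CH2:4][CH:7]=[O:6])[CH:3]=[CH2:1]`, an aldehyde in which C8 carries the chlorine, the new bond to C4 and a vinyl group.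

Now your question splits in two. How high is the climb at the level where the geometries were found? And what do the other levels give as single points on those same optimised structures? Before any energy, the convention: the level is B3LYP-D3(BJ)/def2-SVP in the gas phase and the energies are given in electronic energy, unless something else is named; a barrier is counted from the reactant at its lowest located minimum.

At the geometry's own level the calculation gives a 29.5 kcal/mol barrier in electronic energy above the reactant at its lowest located minimum at B3LYP-D3(BJ)/def2-SVP in the gas phase. For the step as a whole it gives a reaction energy in electronic energy between the separate, relaxed molecules of the two sides at B3LYP-D3(BJ)/def2-SVP in the gas phase that comes to -15.4 kcal/mol.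

Take the next level by name. The calculation gives a 37.6 kcal/mol barrier in electronic energy above the reactant at its lowest located minimum at M06-2X/def2-SVP//B3LYP-D3(BJ)/def2-SVP in the gas phase. Against the starting level, in electronic energy in the gas phase, the change from B3LYP-D3(BJ)/def2-SVP to M06-2X/def2-SVP//B3LYP-D3(BJ)/def2-SVP raises the barrier, counted from the reactant at its lowest located minimum, by 8.1 kcal/mol. The same level yields a reaction energy in electronic energy between the separate, relaxed molecules of the two sides at M06-2X/def2-SVP//B3LYP-D3(BJ)/def2-SVP in the gas phase that comes to -13.6 kcal/mol.

One level remains. Here the calculation gives a 32.5 kcal/mol barrier in electronic energy above the reactant at its lowest located minimum at PBE0-D3(BJ)/def2-SVP//B3LYP-D3(BJ)/def2-SVP in the gas phase, beside a reaction energy in electronic energy between the separate, relaxed molecules of the two sides at PBE0-D3(BJ)/def2-SVP//B3LYP-D3(BJ)/def2-SVP in the gas phase that comes to -15.8 kcal/mol. As for the shift, in electronic energy in the gas phase, the change from B3LYP-D3(BJ)/def2-SVP to PBE0-D3(BJ)/def2-SVP//B3LYP-D3(BJ)/def2-SVP raises the barrier, counted from the reactant at its lowest located minimum, by 3.0 kcal/mol.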